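`[H]/N=[C:2](\[N:9]=[C:6](/C)N)[N:5](C)N`

N5-C6 has to be made and N5-C2 has to be broken in the reaction `[H]/N=[C:2](\[N:9]=[C:6](/C)N)[N:5](C)N>>C[C:6](N)([N:9]=[C:2]=N)[N:5](C)N`. The class of this step gathers steps that start from one molecule, drawn from a public data set and recomputed at one level, in each of which, as here, a carbon-nitrogen bond forms, a carbon-nitrogen bond breaks, a carbon-nitrogen single bond becomes a double bond and a carbon-nitrogen double bond becomes a single bond. Of a structure only the changing bonds, and which of them have an atom in common, decide on membership; 10 non-hydrogen atoms is the largest member's size. The reactant is an open chain in which N9 links C2 and C6. C2 bears three nitrogens: N9 and N5 by single bonds, and an imino nitrogen with its one hydrogen by a double bond. C6 is double-bonded to N9 and carries a methyl group and an amino group. Beside C2, N5 bears a methyl group and an amino group. C2 and C6 are both neighbours of N9, so N5 exchanges one neighbour of N9 for the other. C6-N9 drops to a single bond and C2-N9 rises to a double bond. At the saddle point N5, C2, N9 and C6 form a ring of four atoms. In the product C6 bears four single bonds, to N5, N9, a methyl group and an amino group. C2 is now the central carbon of a carbodiimide, with double bonds to N9 and to the nitrogen bearing hydrogen. In this class one molecule passes through the saddle point; level, geometries and harmonic frequencies: B3LYP-D3(BJ)/def2-SVP, gas phase; both barriers count from the minimum at the reactant end of the path. No vibration is ever at rest; what all of them keep at absolute zero is the zero-point energy, and its change enters the barrier. For this step the calculation gives 47.7 kcal/mol in electronic energy and 46.4 kcal/mol with zero-point energy: its correction is -1.3 kcal/mol. 99 steps of the class are counted: their median correction is -1.6 kcal/mol, and four of five run from -2.5 kcal/mol to -0.8 kcal/mol; this step's correction lies inside that range. With only the electronic barrier of a further step in hand: take off 1.6 kcal/mol, keep 0.9 kcal/mol as margin; at least four of five counted steps lay inside. Here: 47.7 kcal/mol less 1.6 kcal/mol leaves 46.1 kcal/mol, against 46.4 kcal/mol computed: 0.3 kcal/mol apart, inside the margin.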